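We begin at the reactant end of the path, with the whole reaction on the board: `C[C:6](C)(C)[CH:5]1N=C(N)[NH+:9]=[C-:4]1>>C[C:6](C)(C)[c:4]1[nH:9]c(N)n[cH:5]1`. Let us read the left side slowly. There is a five-membered ring with three carbons and two nitrogens. C5 carries one hydrogen and the tert-butyl group, whose central carbon is C6, and C5 has four single bonds. Its neighbour C4 is drawn with a formal negative charge and a double bond to N9, and N9 carries a hydrogen and a formal positive charge. The ring carbon between the two nitrogens carries the amino group.

Now the right side. The tert-butyl group stands on C4, C5 keeps its hydrogen, N9 keeps its hydrogen, and both formal charges are gone. So the tert-butyl group has moved to the neighbouring ring carbon, with its three methyl groups untouched. Two of the changes are plain: C6-C4 forms and C6-C5 breaks. The other two lie inside the ring: C4-C5 rises to a double bond, and N9-C4 drops to a single bond.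

Three questions stay open for us. How high is the barrier to this shift? Where on the path does the transition state lie? And in how many stages do the bonds change?

Two conventions come next. Unless something else is named, an energy here is an electronic energy at B3LYP-D3(BJ)/def2-SVP in the gas phase, and a barrier is counted from the minimum at the reactant end of the path, and the bond orders are of Wiberg's kind, in the IAO basis.

The atoms to look at are C6 and its two ring neighbours, C5 and C4. 27% into the stretch of the path in which the bonds change, the electronic energy at B3LYP-D3(BJ)/def2-SVP in the gas phase stands at 24.4 kcal/mol above the minimum at the reactant end of the path; C6-C4 is 2.24 Å long (bond order 0.18), C6-C5 is 1.87 Å long (0.67).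

Next we look for the top of the path. Where does it stand? The transition state comes at 45% of the stretch of the path in which the bonds change; judged by how far the bond changes have come, the transition state is central. And how high is it? For that saddle point we have a 29.8 kcal/mol barrier in electronic energy above the minimum at the reactant end of the path at B3LYP-D3(BJ)/def2-SVP in the gas phase, and beside it stands a 31.1 kcal/mol barrier in electronic energy above the minimum at the reactant end of the path at ωB97M-V/def2-TZVP//B3LYP-D3(BJ)/def2-SVP in the gas phase.

How many stages, then? Along the path the bonds change in one stage. At what point of the path does each of the two bonds at C6 reach its midpoint? C6-C5 is half changed at 41% of the stretch of the path in which the bonds change, and C6-C4 is half changed at 55% of that stretch.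

Beyond the saddle point we keep our eyes on C6 and its two ring neighbours. 97% into the stretch of the path in which the bonds change, the electronic energy at B3LYP-D3(BJ)/def2-SVP in the gas phase stands at 3.7 kcal/mol below the minimum at the reactant end of the path; C6-C4 is 1.61 Å long (bond order 0.91), C6-C5 is 2.35 Å long (0.04). The point at 97% of that stretch is not the path's end: its energy stands 42.7 kcal/mol above the minimum at the product end of the path. The step has a reaction energy in electronic energy between the minima at the two ends of the path at B3LYP-D3(BJ)/def2-SVP in the gas phase that comes to -46.4 kcal/mol.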